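The forecaster thought of a poor nucleophile on seeing this drawing: `N#CC1=CC(=O)[CH:3]=[CH:5]C1=O.C[C:7](=[O:4])[O:1][OH:2]>>N#CC1=CC(=O)[C@H:3]2[C@@H:5](C1=O)[O:2]2.C[C:7]([OH:4])=[O:1]`. The step drawn here, read from left to right, is an epoxidation of an alkene by a peracid (the Prilezhaev reaction). Partner A is `N#CC1=CC(=O)[CH:3]=[CH:5]C1=O`, which bears C3 and C5, and partner B is `C[C:7](=[O:4])[O:1][OH:2]`, which bears O1, O2, O4, H2 and C7.

As drawn, C3 and C5 are joined by a ring double bond, each of them is bonded to a carbonyl carbon, and a cyano group stands on the other double bond of the ring. The bonds that must change can be read off the two sides: C3-O2 forms, C5-O2 forms, O2-O1 breaks, O2-H2 breaks and H2-O4 forms.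

The forecaster reasoned that the carbonyl groups and the cyano group would drain electron density from the double bond. A reluctant double bond should then raise the barrier above that of a simple alkyl-substituted alkene. The forecaster guessed a firm figure for that barrier. A reluctant alkene should also push the transition state along the coordinate. The forming carbon-oxygen bonds should then be short and the oxygen-oxygen bond stretched, compared with an easier case. The forecaster guessed a distance for C5-O2 and another for O2-O1. The O2-O1 bond should be stretched from its normal length and not yet severed. The forecaster concluded that the transition state would be central.

A sceptic wants each of these items checked on its own, and the partners' orbitals are the place to begin. Which pair of frontier orbitals stands closest in energy? The gap from the HOMO of partner B to the LUMO of partner A at B3LYP-D3(BJ)/def2-SVP, 3.4 eV, is smaller than the gap from the HOMO of partner A to the LUMO of partner B at B3LYP-D3(BJ)/def2-SVP, 7.7 eV. The pair in question starts from the HOMO of partner B at -7.8 eV at B3LYP-D3(BJ)/def2-SVP and ends at the LUMO of partner A at -4.4 eV at B3LYP-D3(BJ)/def2-SVP.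

Next comes the question of energy, and a convention has to be fixed before any figure means anything. The level is ωB97M-V/def2-TZVP//B3LYP-D3(BJ)/def2-SVP in the gas phase and the energies are given in enthalpy, unless something else is named; a barrier is counted from the separated molecules. Is the step worth anything once the two sides are compared? The comparison gives a reaction energy in enthalpy between the separate, relaxed molecules of the two sides at ωB97M-V/def2-TZVP//B3LYP-D3(BJ)/def2-SVP in the gas phase that comes to -42.8 kcal/mol. How high is the climb on the way there, and how much does the answer depend on the method? Keeping the structures of the saddle point and of the minima on both sides as B3LYP-D3(BJ)/def2-SVP gave them, the barrier in enthalpy above the separated molecules in the gas phase is 16.5 kcal/mol at B3LYP-D3(BJ)/def2-SVP, 16.3 kcal/mol at B3LYP-D3(BJ)/6-31G(d), 19.4 kcal/mol at B3LYP-D3(BJ)/def2-TZVP, 29.1 kcal/mol at ωB97X-D/def2-TZVP and 28.5 kcal/mol at ωB97M-V/def2-TZVP. On the height of that climb, the blind forecast of 27.0 kcal/mol for the barrier in enthalpy above the separated molecules at ωB97M-V/def2-TZVP//B3LYP-D3(BJ)/def2-SVP in the gas phase lies 1.5 kcal/mol under the calculated value and counts as a hit.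

Is there one saddle point behind that figure, with one motion through it? The structure has a single imaginary frequency of 558i cm-1. What moves in that mode? H2-O4 makes up 30% of the stretching of the several forming and breaking bonds in the imaginary mode, and O2-O1 makes up 19% of the stretching of the several forming and breaking bonds in the imaginary mode.

Where do the atoms stand at that saddle point? Take the oxygen-oxygen bond, which goes from an O2-O1 distance of 1.43 Å at the reactant end of the path to an O2-O1 distance of 1.88 Å at the transition state. For this stretch, the forecast of 1.90 Å for O2-O1 is 0.02 Å longer than the calculated value and counts as a hit. For the two new carbon-oxygen bonds, C3-O2 at the transition state, 1.95 Å, is shorter than C5-O2, 1.99 Å. The blind forecast of 2.02 Å for C5-O2 at the transition state is 0.03 Å longer than the calculated value and counts as a hit. What of the hydrogen on its way between the two oxygens? H2-O4 at the transition state, 1.39 Å, is longer than O2-H2, 1.09 Å.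

Distances are one measure, and a second one needs defining. By bond order is meant the Wiberg bond order in the IAO basis, by charge the IAO charge, at B3LYP-D3(BJ)/def2-SVP. Which way has charge travelled by this point? Partner A has given up 0.25 e of charge at the transition state, and partner B has taken up 0.25 e of charge at the transition state. One atom worth asking about is O1, which goes from a charge of -0.17 e on O1 at the reactant end of the path to a charge of -0.33 e on O1 at the transition state.

How much of each bond exists at the saddle point? The bond order of C3-O2 at the transition state, 0.38, and that of C5-O2, 0.36, are about the same, and the bond order of O2-H2 at the transition state, 0.57, is larger than that of O2-O1, 0.48. Counted as progress, C3-O2 stands at 42% of its change in bond order at the transition state, and C5-O2 stands at 39% of its change in bond order. O2-O1 stands at 51% of its change in bond order. H2-O4 stands at 30% of its change in bond order, and O2-H2 stands at 29% of its change in bond order. Along the path H2-O4 and O2-H2 change together. Does the path break into stages? Along the path the bonds change in one stage. The several forming and breaking bonds have made 38% of their change in bond order on average at the transition state. What then is the character of the saddle point as a whole? The blind forecast that the transition state would be central does not hold: the transition state is early.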